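For the step `C[C:6]1=[CH:2][C@H:5]2[C:8](=O)[O:11][C@@H:3]1[CH:1]=[C:10]2c1ccccc1>>O=[C:8]=[O:11].C[c:6]1[cH:3][cH:1][c:10](-c2ccccc2)[cH:5][cH:2]1`, how far along its path does the saddle point lie, and where does that stand among the steps of its class?

C5-C8 and C3-O11 are the two bonds that have to break, and no new bond joins atoms that stand apart in the reactant. Breaking them in `C[C:6]1=[CH:2][C@H:5]2[C:8](=O)[O:11][C@@H:3]1[CH:1]=[C:10]2c1ccccc1` sets free `O=C=O` and leaves `Cc1ccc(-c2ccccc2)cc1`. As drawn, from left to right, this step is a retro-Diels-Alder loss of carbon dioxide from the bicyclic adduct of a 2-pyrone and an alkyne.

The reactant has two bridgehead carbons, C5 and C3, each bearing one hydrogen, and three bridges link them. One bridge is C2 and C6, joined by a double bond. Another is C10 and C1, also joined by a double bond. The third is C8 and O11, where C8 is a carbonyl carbon with its own exocyclic oxygen, so this bridge is a lactone linkage, with C5 bonded to C8 and C3 bonded to O11. Neither bridgehead carries a substituent beyond its hydrogen and its three ring bonds.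

The groups stand next to the bridgeheads. C6 carries a methyl group and C10 carries a phenyl group, while C2 and C1 carry one hydrogen each. So each bridgehead has one substituted neighbour and one unsubstituted neighbour: C5 is bonded to the phenyl-bearing C10 and to C2, and C3 is bonded to the methyl-bearing C6 and to C1.

The carbocycle C5, C2, C6, C3, C1, C10 has six members, and these six carbons make up the benzene ring of the product. Within it, C5-C10, C5-C2, C1-C3 and C3-C6 gain double-bond character, and C10-C1 and C2-C6, drawn double in the reactant, become bonds of the benzene ring. The phenyl group stays on C10 and the methyl group stays on C6, by bonds drawn single on both sides, and the two stand para in the product. On the other fragment, O11-C8 rises to a double bond. The carbonyl oxygen stays on C8 and becomes the second oxygen of the carbon dioxide.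

Counted from the minimum at the reactant end of the path, the energies are electronic, at B3LYP-D3(BJ)/def2-SVP in the gas phase; how far a bond has come is measured by the share made of its change in Wiberg bond order from end to end of the path. 13.8 kcal/mol is the barrier, -50.2 kcal/mol the reaction energy. The saddle point in numbers: C5-C8 1.71 Å (bond order 0.69) and C3-O11 1.95 Å (bond order 0.44). At the saddle point the two breaking bonds have come 37% of their way on the mean; its class, 372 steps computed alike, has a median of 39%, with eight of ten from 36% to 41%: this step lies at the lower edge of that span, within a point of its end. Halved at the median of their reaction energies, -53.4 kcal/mol, these steps show a median of 39% at the saddle points of the more downhill half and of 39% in the other half: within a point of each other: in this class the two halves do not part; this step is of the less downhill half. Three classes, computed alike and ordered by their median reaction energies, each with that median and, behind it, the median of how far the bonds have come at its saddle points: this step's class, 372 steps: -53.4 kcal/mol, 39%; a 1,3-dipolar cycloaddition of a nitrile oxide to an imine, 49 steps: -33.2 kcal/mol, 24%; a 1,3-shift of a silyl group from nitrogen to oxygen, 162 steps: +4.6 kcal/mol, 52%. Of every 100 steps of this step's class 0 have the bond in C5-C8's place further along at the saddle point, 83 the one in C3-O11's place, and in 17 the two are level or no call can be made; in this step C3-O11 is the further along. On a next step of this step's class allow for 3 points to either side of the class's median: eight of ten or more of its steps lie within that.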